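I start from the drawing: `[CH2:7]=[N+:2]=[N-:6].CN(C)[C:1]#[N:9]>>CN(C)[C:1]1=[N:9][N:6]=[N:2][CH2:7]1`. Two bonds have to form, C7-C1 and N6-N9. No bond is drawn as breaking outright. C7-N2 is double on the left and single on the right. C1-N9 is triple on the left and double on the right. N2-N6 is drawn double on both sides.

The step drawn here, read from left to right, is a 1,3-dipolar cycloaddition of a diazo compound to a nitrile.

Partner A is `[CH2:7]=[N+:2]=[N-:6]`, which bears N2, N6 and C7, and partner B is `CN(C)[C:1]#[N:9]`, which bears C1 and N9. I read the ends of each molecule. C7 is a methylene end with two hydrogens. N2 stands in the middle of its chain and carries the formal positive charge. N6 is the terminal nitrogen and carries the formal negative charge. C1 bears a nitrogen with two methyl groups. N9 is a bare terminal nitrogen. C7 ends up joined to C1 and N6 to N9, so a ring closes. The ring in the product has five atoms.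

Now I list what is open. How long are the forming bonds at the saddle point? Where on the path does it stand? Which partner gives electrons? What does the bending cost? How high is the climb, and where does the step end?

I take the geometry. At the saddle point the reacting atoms form a ring of five atoms. The optimised structure has 2.09 Å for C7-C1 and 2.33 Å for N6-N9 at the transition state. The ring in the product has C7-C1 at 1.50 Å at the product end of the path and N6-N9 at 1.40 Å. This structure is a true saddle point, with a single imaginary frequency of 402i cm-1.

I need a measure of bonding next. The bond orders are of Wiberg's kind, in the IAO basis and the charges are IAO charges, at B3LYP-D3(BJ)/def2-SVP. How far has each forming bond come? The bond order of C7-C1 at the transition state, 0.38, is larger than that of N6-N9, 0.25. In terms of progress, C7-C1 has made 38% of its change in bond order at the transition state, and N6-N9 has made 22% of its change in bond order. The two forming bonds have made 30% of their change in bond order on average.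

What about the three bonds that lose order? The saddle point has a bond order of 1.22 for C7-N2, a bond order of 2.39 for C1-N9 and a bond order of 2.39 for N2-N6. I can place the structure now. The saddle point is early. The path has a single stage.

Which way do the electrons go? Partner A has given up 0.18 e of charge at the transition state, and partner B has taken up 0.18 e of charge at the transition state. I check this on the two nitrogen ends that meet. N6 starts with a charge of -0.19 e on N6 at the reactant end of the path and arrives at a charge of 0.01 e on N6 at the transition state. N9 starts with a charge of -0.33 e on N9 at the reactant end of the path and arrives at a charge of -0.39 e on N9 at the transition state.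

Energies come last. Unless something else is named, an energy here is an electronic energy at ωB97M-V/def2-TZVP on geometries from B3LYP-D3(BJ)/def2-SVP in the gas phase, and a barrier is counted from the complex of the two partners. What does it cost to bend each partner into shape, and what do the two get back from each other? The 18.4 kcal/mol of electronic energy to distort partner A, the 15.5 kcal/mol of electronic energy to distort partner B and the electronic interaction energy of -15.5 kcal/mol between them add up to the barrier of 18.4 kcal/mol in electronic energy above the separated molecules at B3LYP-D3(BJ)/def2-SVP in the gas phase. I compare the two partners directly. The electronic distortion energy of partner B at B3LYP-D3(BJ)/def2-SVP in the gas phase, 15.5 kcal/mol, is smaller than that of partner A, 18.4 kcal/mol.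

How high is the climb from the complex? The calculation gives a barrier of 26.6 kcal/mol in electronic energy above the complex of the two partners at ωB97M-V/def2-TZVP//B3LYP-D3(BJ)/def2-SVP in the gas phase. Where does the step end? Next comes a reaction energy in electronic energy between the minima at the two ends of the path at ωB97M-V/def2-TZVP//B3LYP-D3(BJ)/def2-SVP in the gas phase that comes to -21.2 kcal/mol.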